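Shown `n1c2c(C[S:1][CH2:6])cc(cc2nc(c1O)O)Br.[CH2:5]=[CH:3]C(OC)=O>>COC([CH:3][CH2:5][CH2:6][S:1]Cc1c2nc(O)c(O)nc2cc(Br)c1)=O`, the forecaster thought of the sulfur beside C6.

What happens here is an addition of a carbon radical to an alkene that carries an acceptor group.

In the substrate S1 joins C6 to a second methylene group on the bromine-bearing ring system. In the methyl acrylate C5 is the terminal carbon and C3 bears the ester group. The new bond C6-C5 forms in this step, and C5-C3 becomes a single bond.

What should the sulfur do to the barrier? The forecaster reasoned that a lone pair on S1 would donate into the half-filled orbital on C6. That donation should stabilise the starting radical and raise the barrier relative to a plain methyl radical. The same donation should give the radical nucleophilic character. The forecaster expected polar charge transfer to the methyl acrylate to offset part of that penalty.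

What should the large ring system add? The forecaster pictured it sticking to the methyl acrylate before the reaction. Some of that attraction should be lost at the transition state, and that loss should add to the barrier.

How far apart should C6 and C5 stand at the transition state? The forecaster expected a clearly exothermic step, because a single bond would be gained at the cost of a pi bond and the ester group would stabilise the product radical. It reasoned that such a step should have an early transition state. It also reasoned that the stabilised starting radical would push that transition state slightly later than for simple alkyl radicals.

Now the calculation.

The scale is gas-phase electronic energy, from the partners' complex.

The source of the coordinates and energies is OrbMol v2 (a neural network potential).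

How high is the climb? The addition faces a 3.8 kcal/mol barrier; the blind guess of 9.0 kcal/mol for the barrier proved 5.2 kcal/mol too high. A single arrangement and conformer of the partners was followed, and a lower one may exist.

What is the energy balance of the whole step? The computation yields a -23.2 kcal/mol reaction energy from start to end of the path.

What do the bonds beside the new one look like? The carbon-carbon double bond of the methyl acrylate shows C5-C3 at 1.32 Å at the reactant end of the path, a C5-C3 distance of 1.36 Å in the transition state and a C5-C3 distance of 1.48 Å at the path's product end. On the sulfur side the optimised structures have an S1-C6 separation of 1.70 Å at the path's start, an S1-C6 distance of 1.71 Å in the transition state and an S1-C6 distance of 1.80 Å at the product end.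

That leaves the new bond. The bond that forms stands at a C6-C5 distance of 1.53 Å at the end of the path. The calculation then has C6-C5 of length 2.27 Å at the saddle point; the forecast of 2.28 Å for C6-C5 ended up 0.01 Å too long. The potential was built to copy ωB97M-V/def2-TZVPD. The drawing leaves out a hydrogen bond from a hydroxyl hydrogen of the substrate to a carbonyl oxygen of the methyl acrylate, present at all three points.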